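What could the forecaster see, and what could it not? The forecaster saw the drawn structures, the bonds that change, the level and the medium. The forecaster saw no number of the calculation.

The step as drawn is `O=[N+]([O-])c1ccc(/[CH:7]=[CH:4]\[O:1][CH2:9][CH:8]=[CH2:5])cc1>>O=[N+]([O-])c1ccc([C@H:7]([CH2:5][CH:8]=[CH2:9])[CH:4]=[O:1])cc1`. As drawn, from left to right, this step is a Claisen-type [3,3]-sigmatropic rearrangement of an allyl vinyl or allyl aryl ether, sulfide or amine.

Start with the left side. The aryl ring with its nitro group sits on C7, C7 is double-bonded to C4, C4 carries O1, O1 is joined to C9, C9 is joined to C8, and C8 is double-bonded to C5. That makes a chain of six atoms with C7 and C5 at its ends. The right side says what must change. C7-C5 forms and O1-C9 breaks. C4-O1 rises to a double bond and C7-C4 drops to a single bond. C9-C8 rises to a double bond and C8-C5 drops to a single bond. In the product C7 carries the aryl ring, C4 and C5, and it is a stereocentre as drawn.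

What has to be known, then? How high is the climb, how long are the two changing bonds at the saddle point, and how do their changes stand against each other there? A forecast has to commit on each of these.

The forecaster reasoned that the aryl ring on C7 would stabilise developing charge or radical character at that carbon. The forecaster expected this substitution to lower the barrier below that of the unsubstituted parent ether. The forecaster pictured a somewhat dissociative transition state, with O1-C9 stretched and C7-C5 still long. The forecaster reasoned that a conjugating aryl group at C7 would favour that dissociated character. The forecaster judged the changes in bond order to be roughly balanced, and it concluded that the transition state would be central.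

Now the calculation, and a convention comes ahead of any energy. The setting, unless another is named: electronic energy, ωB97M-V/def2-TZVP//B3LYP-D3(BJ)/def2-SVP, the gas phase, with a barrier measured from the reactant at its lowest located minimum.

How high is the climb? In the calculation the step has a barrier of 32.2 kcal/mol in electronic energy above the reactant at its lowest located minimum at ωB97M-V/def2-TZVP//B3LYP-D3(BJ)/def2-SVP in the gas phase. The blind forecast of 27.5 kcal/mol for the barrier in electronic energy above the reactant at its lowest located minimum at ωB97M-V/def2-TZVP//B3LYP-D3(BJ)/def2-SVP in the gas phase came out 4.7 kcal/mol too low.

And where does the path come to rest? Next comes a reaction energy of -14.1 kcal/mol in electronic energy between the reactant and the product, each at its lowest located minimum at ωB97M-V/def2-TZVP//B3LYP-D3(BJ)/def2-SVP in the gas phase.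

Distances are the next thing to ask about. Take the breaking bond, whose length needs a starting point: the path opens with O1-C9 at 1.43 Å at the reactant end of the path, and the saddle point has O1-C9 at 2.02 Å at the transition state. The forecast of 1.95 Å for O1-C9 came out 0.07 Å too short, which counts as a hit.

The forming bond needs a yardstick too, and the product side supplies it with C7-C5 at 1.56 Å at the product end of the path, while the saddle point has C7-C5 at 2.47 Å at the transition state. The forecast of 2.30 Å for C7-C5 came out 0.17 Å too short.

Lengths are one measure of a bond. What do the electrons say? Charges are IAO charges and bond orders are Wiberg bond orders in the IAO basis, at B3LYP-D3(BJ)/def2-SVP.

The optimised saddle point has a bond order of 0.25 for C7-C5 at the transition state and a bond order of 0.36 for O1-C9. Around C4 it has a bond order of 1.44 for C4-O1 and a bond order of 1.42 for C7-C4. Around C8 it has a bond order of 1.41 for C9-C8 and a bond order of 1.55 for C8-C5.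

What about the atoms at the two ends of the breaking bond? At one end stand -0.32 e on O1 at the reactant end of the path and -0.42 e on O1 at the transition state. At the other end stand -0.04 e on C9 at the reactant end of the path and -0.12 e on C9 at the transition state.

Does anything interrupt the way from one end of the path to the other? The path has a single stage.

How far has each of the two main bonds come at the saddle point? C7-C5 stands at 26% of its change in bond order at the transition state. O1-C9 stands at 61% of its change in bond order. O1-C9 is further along than C7-C5 at the transition state. These two changes in bond order are less evenly balanced than the forecaster expected. The two forming and breaking bonds have made 44% of their change in bond order on average at the transition state. The blind forecast that the transition state would be central holds: this is a central transition state.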